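Note to self on a forecast-versus-calculation check. What the forecaster could see: the drawn structures, the list of bonds that change, the level and the medium. What it had no access to: any number from the calculation.

The step is `[H]/N=[C:1](\C)[C@H:5](C)[C:3](=O)[OH:8]>>C[CH:5]=[C:3]=O.[H]/N=[C:1](\C)[OH:8]`. The reactant `[H]/N=[C:1](\C)[C@H:5](C)[C:3](=O)[OH:8]` carries an imine carbon C1 and a carboxylic acid carbon C3, both bonded to C5. The hydroxyl oxygen O8 sits on C3. On the product side there are two molecules, `C[CH:5]=[C:3]=O` and `[H]/N=[C:1](\C)[OH:8]`. Reading the two sides against each other: C1-O8 forms, C5-C1 breaks, C3-O8 breaks. The atoms C1, C5, C3 and O8 make a ring of four at the saddle point.

Now the forecaster's reasoning, kept short. The forecaster reasoned that a four-membered cyclic transition state with every bond changing at once is unfavourable, so the barrier should be high compared with six-centre rearrangements. It thought that polarisation would ease this somewhat, with the imine carbon pictured as electrophilic and the hydroxyl oxygen as nucleophilic. The forecaster argued that the nitrogen lone pair would support positive character at C1 while O8 approaches. The forecaster inferred that the new bond to oxygen could be well developed at the saddle point while the carbon-carbon bond would be only moderately stretched. On the two lengths, it guessed a still rather open contact for the new bond and expected a somewhat greater distance for the carbon-carbon bond. On the look of the transition state, the forecaster concluded that it should be central.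

Geometry comes before energies in these notes. The calculation gives lengths of 1.59 Å for C1-O8 and 1.73 Å for C5-C1 and 1.97 Å for C3-O8 at the transition state. For everything about bonding that comes next, by bond order is meant the Wiberg bond order in the IAO basis, by charge the IAO charge, at B3LYP-D3(BJ)/def2-SVP on the data set's geometries. The ring bonds carry a C1-O8 bond order of 0.67 at the transition state, a C5-C1 bond order of 0.68 and a C3-O8 bond order of 0.32. The fourth side of the ring has a C5-C3 bond order of 1.16. On how far each bond has come: C1-O8 has made 63% of its change in bond order, and C5-C1 has made 30% of its change in bond order. For the other breaking bond, C3-O8 has made 70% of its change in bond order. Comparing within the saddle-point picture, C1-O8 is further along than C5-C1 at the transition state, and at the transition state, C5-C1 is less advanced than C3-O8. As an overall figure, on average the three forming and breaking bonds stand at 54% of their change in bond order at the transition state. The calculation also gives a synchronicity of 0.77 at the transition state. The charges around the ring show C1 with a charge of 0.33 e at the transition state, C3 with a charge of 0.54 e and O8 with a charge of -0.54 e.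

Now the energies, and the convention has to be fixed for my later self: unless something else is named, an energy here is an electronic energy at B3LYP-D3/TZVP in the gas phase, and a barrier is counted from the reactant as the data set optimised it on its own. The energies are the RGD1 data set's own, at B3LYP-D3/TZVP; the set assigned the saddle point to this reaction with a trained classifier and reports no path followed from it at a DFT level; bond orders and charges are ours, at B3LYP-D3(BJ)/def2-SVP on the data set's geometries. For the forward direction the calculation gives an 81.7 kcal/mol barrier in electronic energy at B3LYP-D3/TZVP in the gas phase (above the reactant as the data set optimised it on its own). Between the two sides it gives a reaction energy of 29.5 kcal/mol in electronic energy at B3LYP-D3/TZVP in the gas phase (between the molecules of the two sides, each as the data set optimised it on its own). The way back has a reverse barrier of 52.2 kcal/mol in electronic energy at B3LYP-D3/TZVP in the gas phase (above the separate products, each as the data set optimised it on its own).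

Verdicts, item by item. On the height: the blind forecast of 46.0 kcal/mol for the barrier in electronic energy at B3LYP-D3/TZVP in the gas phase (above the reactant as the data set optimised it on its own) came out 35.7 kcal/mol too low. On the new bond to oxygen: the blind forecast of 1.95 Å for C1-O8 at the transition state came out 0.36 Å too long. On the carbon-carbon bond: the forecast of 2.05 Å for C5-C1 came out 0.32 Å too long. On the look of the saddle point: the blind forecast that the transition state would be central holds: this is a central transition state.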